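Which bonds have to break, and which have to be made, in `C[C:1]1=[C:6](C2CC2)[O:2][C:3](=[O:5])[C:8]1=[O:7]>>C[C:1]([C:6](C1CC1)=[O:2])=[C:8]=[O:7].[C-:3]#[O+:5]`?

As drawn, from left to right, this step is a loss of carbon monoxide from a furan-2,3-dione to an alpha-oxoketene.

Two bonds have to break, O2-C3 and C3-C8, and both of them end at C3. Neither product holds a bond between two atoms that were unbonded in the reactant: every other change is a change of order between atoms already joined.

Start with the reactant, `C[C:1]1=[C:6](C2CC2)[O:2][C:3](=[O:5])[C:8]1=[O:7]`. Its five-membered ring is made of C1, C6, O2, C3 and C8, and O2 is the one ring oxygen. C3 carries a double bond to O5 and single bonds to O2 and C8. C8 carries a double bond to O7 and a single bond to C1. C3 and C8 are directly bonded, so the two carbonyl groups are neighbours on the ring. C1 and C6 share the ring's carbon-carbon double bond. C1 bears a methyl group, and C6 bears a cyclopropyl group, whose three-membered ring is drawn unchanged in the product. No hydrogen changes its place.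

With O2-C3 and C3-C8 broken, the ring is open, and C3 departs with O5 as carbon monoxide, `[C-:3]#[O+:5]`, where C3-O5 rises to a triple bond. The other product is the open chain `C[C:1]([C:6](C1CC1)=[O:2])=[C:8]=[O:7]`. In it, O2-C6 rises to a double bond, C8-C1 rises to a double bond, and C1-C6 drops to a single bond. C6 is now a ketone carbon bearing the cyclopropyl group, and C8 bears two double bonds, one to C1 and one to O7.

On geometries from B3LYP-D3(BJ)/def2-SVP throughout: electronic energies in the gas phase, with barriers from the reactant at its lowest located minimum.

The barrier of this step: 32.2 kcal/mol at B3LYP/def2-SVP; 31.6 kcal/mol at B3LYP-D3(BJ)/def2-SVP; the move, -0.6 kcal/mol.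

The class's own record, 219 steps computed alike: a median move of -0.5 kcal/mol, eight of ten from -1.0 kcal/mol to -0.2 kcal/mol: this step lies inside that span.

Between B3LYP/def2-SVP and B3LYP-D3(BJ)/def2-SVP the class's median move is small, -0.5 kcal/mol: on a next step of this class computed alike it is the allowance that counts: 0.5 kcal/mol around the barrier at B3LYP/def2-SVP with the median added, as in eight of ten or more of these steps.

Tried on this step: 31.7 kcal/mol expected, 31.6 kcal/mol found at B3LYP-D3(BJ)/def2-SVP: off by 0.1 kcal/mol, inside the allowance.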